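Look at `C=[C:5]=[N:3][CH:4]=[C:6](C)C` with me. On seeing it, the forecaster thought of a ring closure in which C6 would attack C5. You can read the rest off the drawing. C5 is the middle carbon of a cumulated unit, doubly bonded to N3 on one side and to a terminal methylene carbon on the other. N3 is singly bonded to C4, and C4 is doubly bonded to C6, which carries two methyl groups. In the product `C=[C:5]1[N:3]=[CH:4][C:6]1(C)C` the bond C6-C5 forms, so a ring of four atoms closes: C5, N3, C4 and C6. C6-C4 drops to a single bond, C4-N3 rises to a double bond, and C5-N3 drops to a single bond. The methylene group stays outside the ring.

How did the forecaster get from there to a barrier? The forecaster reasoned that the lone pair on nitrogen would push electron density toward C6 and make it the attacking end. The forecaster pictured C5 as the receiving end of that attack. It reasoned that such a polarised closure should cost less than an ordinary four-electron ring closure would. The forecaster thought that the two methyl groups would help the chain to close. What about the look of the transition state? The forecaster assumed that the small ring and the lost conjugation would leave the product above the open chain or close to it in energy. The forecaster concluded that the saddle point should lie toward the product side, and it expected the forming bond to be fairly short there.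

Now the calculation, geometry to begin with. The path runs in one stage. Where does the new bond stand at the top? The calculation gives C6-C5 at 2.10 Å at the transition state, against C6-C5 at 1.54 Å at the product end of the path. On that distance: the blind forecast of 2.05 Å for C6-C5 at the transition state is 0.05 Å shorter than the calculated value and counts as a hit.

How high is the top? A word on conventions comes here: energies are given in electronic energy at M06-2X/def2-TZVP//B3LYP-D3(BJ)/def2-SVP in the gas phase, unless something else is named, and a barrier is counted from the minimum at the reactant end of the path. The calculation gives a 2.8 kcal/mol reaction energy in electronic energy between the minima at the two ends of the path at M06-2X/def2-TZVP//B3LYP-D3(BJ)/def2-SVP in the gas phase. For the climb it gives a 40.7 kcal/mol barrier in electronic energy above the minimum at the reactant end of the path at ωB97M-V/def2-TZVP//B3LYP-D3(BJ)/def2-SVP in the gas phase. It also gives a 42.9 kcal/mol barrier in electronic energy above the minimum at the reactant end of the path at M06-2X/def2-TZVP//B3LYP-D3(BJ)/def2-SVP in the gas phase. On the barrier: the blind forecast of 28.0 kcal/mol for the barrier in electronic energy above the minimum at the reactant end of the path at M06-2X/def2-TZVP//B3LYP-D3(BJ)/def2-SVP in the gas phase lies 14.9 kcal/mol under the calculated value.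

How far along are the bonds at that point? Note that the charges are IAO charges and the bond orders are of Wiberg's kind, in the IAO basis, at B3LYP-D3(BJ)/def2-SVP. The saddle point shows a bond order of 0.47 for C6-C5 at the transition state and a bond order of 1.34 for C6-C4. The two bonds to nitrogen come out with a bond order of 1.43 for C4-N3 and a bond order of 1.47 for C5-N3. For the new bond, C6-C5 has made 45% of its change in bond order. On the position of the transition state: the blind forecast that the transition state would be late does not hold: the saddle point is central.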